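For `COC[C:5](=[CH2:3])[CH2:2][S@+:1](C)[CH2-:4]>>COC[C:5]([CH2:3][CH2:4][S:1]C)=[CH2:2]`, the bonds to account for are these: C3-C4 has to form and C2-S1 has to break. As drawn, from left to right, this step is a [2,3]-sigmatropic rearrangement of an allylic sulfonium or ammonium ylide.

The reactant, `[CH2:3]=[C:5](COC)[CH2:2][S@@+:1]([CH2-:4])C`, is neutral overall as drawn, with a formal positive charge on S1 and a formal negative charge on C4. S1 carries three carbons: a methyl group, which stays on it throughout, the methylene carbon C4, and the allylic methylene carbon C2. S1 is drawn with a defined configuration. C2 is joined to C5, and C5 is doubly bonded to the terminal methylene carbon C3. C5 also bears a methoxymethyl group, its one substituent outside the reacting atoms, and none of the bonds in that group change. C2, C3 and C4 each bear two hydrogens. The reacting atoms are S1, C2, C3, C4 and C5, with C3 and C4 as the two ends that meet. At the saddle point these reacting atoms form a ring of five atoms. In the same step, C3-C5 drops to a single bond and C5-C2 rises to a double bond. The product, `[CH2:2]=[C:5]([CH2:3][CH2:4][S:1]C)COC`, is a neutral thioether with no formal charges: the new C3-C4 bond completes a two-carbon chain between S1 and C5, S1 now bears C4 and its methyl group, and C2 is a terminal methylene carbon doubly bonded to C5, which keeps its methoxymethyl group.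

Geometries from B3LYP-D3(BJ)/def2-SVP; on them electronic energies in the gas phase, barriers from the reactant at its lowest located minimum. This step's barrier is 1.8 kcal/mol at B3LYP/def2-SVP and 3.1 kcal/mol at B3LYP-D3(BJ)/def2-SVP: it moves by +1.3 kcal/mol. Its class, 31 steps computed alike, has a median of -0.6 kcal/mol for that change, with eight of ten from -1.5 kcal/mol to +0.1 kcal/mol: this step lies over the upper end of that span. What to allow for on a next step of this class computed alike: 0.9 kcal/mol around the barrier at B3LYP/def2-SVP with the class's median added, as in eight of ten or more of these steps. This step's own sum, 1.2 kcal/mol, misses its barrier at B3LYP-D3(BJ)/def2-SVP by 1.9 kcal/mol: more than the allowance; with nothing added the two barriers lie 1.3 kcal/mol apart; this step is one of the 31 steps counted.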